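The groups on the reacting atoms can be read straight off the drawing: `C[O:2][C:3]1(N)C[N:9](C)[CH:5]1C>>C[O:2][CH:5](C)[C:3]1(N)C[N:9]1C`. In this step a carbon-nitrogen bond forms, a carbon-oxygen bond forms, a carbon-nitrogen bond breaks and a carbon-oxygen bond breaks; the steps of its class, steps that start from one molecule, taken from two public data sets and computed anew, all share this pattern of bonds between the same elements. In the steps of one class the same bonds change and the same ones share an atom; the members have at most 9 non-hydrogen atoms.

The starting molecule is a saturated four-membered ring of three carbons and one nitrogen. C3 is a ring carbon with two groups beyond the ring: a methoxy group, bound through O2, and an amino group. C5 is the ring carbon directly bonded to C3, and it bears one methyl group and one hydrogen. N9 is the ring nitrogen. It is bonded to C5 and to the ring methylene, and it carries a methyl group. The ring methylene links N9 to C3.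

Four bonds change. C3-O2 breaks and C5-O2 forms, which puts the methoxy group on C5. C5-N9 breaks and C3-N9 forms, which puts the ring nitrogen on C3. At the saddle point C3, O2, C5 and N9 form a ring of four atoms, and each of the four changing bonds is one of its sides.

The product has a new three-membered ring of C3, the methylene carbon and N9. C3 now bears the amino group and C5, and C5 stands outside the ring with the methoxy group, the methyl group and one hydrogen.

B3LYP-D3(BJ)/def2-SVP for energies, geometries and harmonic frequencies alike, an ideal gas at 298.15 K and 1 atm; in this class one molecule passes through the saddle point, and barriers count from the minimum at the reactant end of the path. To the electronic barrier are added the changes in zero-point energy and thermal enthalpy and the entropy term, which is minus the temperature times the change in entropy. The electronic barrier of this step, 73.8 kcal/mol, becomes 68.9 kcal/mol in free energy: the correction amounts to -4.9 kcal/mol. A lone molecule gives up neither its translation nor much of its rotation on the way up, so the entropy term stays small: -1.5 kcal/mol. Four in five of 104 counted steps of the class show a correction from -5.5 kcal/mol to -2.4 kcal/mol, median -4.1 kcal/mol; this step's correction lies inside that range. An estimate for a further step of the class: its electronic barrier with 4.1 kcal/mol taken off, give or take 1.7 kcal/mol; at least four counted steps in five bear that out. Here: 69.7 kcal/mol with the median correction, 68.9 kcal/mol by the calculation: 0.8 kcal/mol apart, inside the margin.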